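Which bonds change as the reactant turns into the product, and how high is the barrier of the step?

The groups on and next to the reacting atoms can be read off the drawing: the reactant `C/[C:2](=[CH:3]/[C:7](c1ccc(C#N)cc1)=[O:5])[O:9][CH:6]=O` carries a formyl group on O9 and a para-cyanophenyl ring on C7, and the product is `C[C:2](/[CH:3]=[C:7](/c1ccc(C#N)cc1)[O:5][CH:6]=O)=[O:9]`.

The step drawn here, read from left to right, is a 1,5-shift of an acyl group between the two oxygens of an enol ester of a 1,3-dicarbonyl compound.

The reactant is an enol ester of formic acid. C2 bears a methyl group and O9, and it is double-bonded to C3. C3 carries one hydrogen and is joined to C7. C7 is a ketone carbon: it is double-bonded to O5 and bears the aryl ring, whose cyano group stands para to C7. O9 and C7 lie on the same side of the double bond between C2 and C3, so the chain O9, C2, C3, C7, O5 links the two oxygens. C6 is the formyl carbon, with one hydrogen and a carbonyl oxygen that carries no label.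

At C6, O9-C6 breaks and O5-C6 forms. C6 keeps its hydrogen and its double bond to the unlabelled oxygen. Along the chain, O5-C7 drops to a single bond, C7-C3 rises to a double bond, C3-C2 drops to a single bond and C2-O9 rises to a double bond. The methyl group, the aryl ring and the cyano group take part in none of these changes.

New in the product are the formate on O5, the double bond between C3 and C7, and a ketone at C2, where O9 is now the carbonyl oxygen. C7 now bears O5 as an enol oxygen, and O5 lies on the same side of the new double bond as C2.

B3LYP-D3(BJ)/def2-SVP for energies, geometries and harmonic frequencies alike, an ideal gas at 298.15 K and 1 atm; in this class one molecule passes through the saddle point, and barriers count from the reactant at its lowest located minimum.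

From electronic to Gibbs free energy a barrier adds three changes: zero-point energy, thermal enthalpy, and entropy times minus the temperature.

10.6 kcal/mol in electronic energy, 11.6 kcal/mol in free energy: a correction of +1.0 kcal/mol.

The entropy term alone comes to +1.9 kcal/mol: a single molecule keeps its translation and nearly all its rotation on the way to the saddle point.

213 reactions counted for the class: a median correction of +0.7 kcal/mol, four in five between -0.2 kcal/mol and +1.6 kcal/mol; here it lies inside that range.

Adding 0.7 kcal/mol to the electronic barrier of each of these reactions gave the one in free energy to within 0.9 kcal/mol in at least four cases in five: the margin to keep.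

For this reaction the sum is 11.3 kcal/mol, the computed barrier 11.6 kcal/mol: a gap of 0.3 kcal/mol, inside the margin.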